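Which bonds have to be made and broken in `CC(=O)O/[CH:5]=[CH:4]/[CH:9]=[CH:7]/C.N#C[C:8]#[CH:6]>>CC(=O)O[C@H:5]1[CH:4]=[CH:9][C@@H:7](C)[CH:6]=[C:8]1C#N`, and what barrier does this step have?

The step drawn here, read from left to right, is a Diels-Alder reaction with an alkyne as the dienophile.

C7-C6 and C5-C8 have to be made: two new bonds form, both carbon-carbon single bonds as drawn. No bond breaks entirely. C6-C8 drops from a triple to a double bond, C7-C9 drops to a single bond, C4-C5 drops to a single bond, and C9-C4 rises to a double bond.

The diene `C/[CH:7]=[CH:9]/[CH:4]=[CH:5]/OC(C)=O` is an open chain whose four reacting carbons run C5, C4, C9, C7, with double bonds at C4-C5 and C7-C9, both drawn trans. C5, at one end, bears a hydrogen and an acetoxy group attached through oxygen. C7, at the other end, bears a hydrogen and a methyl group. C4 and C9, the inner pair, each bear one hydrogen. The dienophile `[CH:6]#[C:8]C#N` is cyanoacetylene, a terminal alkyne: C6 bears a hydrogen and C8 bears the cyano group. As drawn, the methyl-bearing end of the diene joins the hydrogen-bearing alkyne carbon, and the acetoxy-bearing end joins the cyano-bearing alkyne carbon. At the saddle point C5, C4, C9, C7, C6 and C8 form a ring of six atoms.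

The product `CC(=O)O[C@H:5]1[CH:4]=[CH:9][C@@H:7](C)[CH:6]=[C:8]1C#N` contains a new six-membered carbon ring with its two double bonds at C9-C4 and C6-C8. The acetoxy group on C5 now stands next to the cyano group on C8, and C5 and C7 are both stereocentres.

Electronic energies in the gas phase, barriers from the separated molecules; both levels on geometries from B3LYP-D3(BJ)/def2-SVP.

This step's barrier reads 14.8 kcal/mol at M06-2X/def2-TZVP and 15.5 kcal/mol at ωB97M-V/def2-TZVP, a move by +0.7 kcal/mol.

For that change the class's median is +0.1 kcal/mol over 78 steps computed alike; eight of ten lie between -0.5 kcal/mol and +0.7 kcal/mol; this step lies at the upper edge of that span.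

A small median move, +0.1 kcal/mol: on a next step of this class computed alike allow for 0.6 kcal/mol around the barrier at M06-2X/def2-TZVP with the median added: so near the sum came to the barrier at ωB97M-V/def2-TZVP in eight of ten or more of these steps.

Tried on this step: 14.9 kcal/mol expected, 15.5 kcal/mol found at ωB97M-V/def2-TZVP: off by 0.6 kcal/mol, inside the allowance.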